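Which groups sit at the reacting atoms? In `C[S@:6](=O)[O:9][CH2:5][CH:2]=[CH2:8]`, S6 bears a methyl group, a doubly bonded oxygen and O9, and it is drawn with a defined configuration. O9 links S6 to the methylene carbon C5, C5 is bonded to C2, and C2 carries a double bond to the terminal methylene carbon C8.

What reaction is drawn? The step is `C[S@:6](=O)[O:9][CH2:5][CH:2]=[CH2:8]>>C[S:6](=O)([CH2:8][CH:2]=[CH2:5])=[O:9]`. The step drawn here, read from left to right, is a [2,3] rearrangement of an allyl sulfinate to an allyl sulfone.

Which bonds change? The sulfur-carbon bond C8-S6 forms and C5-O9 breaks. C2-C5 rises to a double bond, C8-C2 drops to a single bond, and O9-S6 rises to a double bond.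

What is new in the product? In `[CH2:5]=[CH:2][CH2:8][S:6](C)(=O)=[O:9]`, S6 bears two doubly bonded oxygens and C8, and C5 is a terminal methylene carbon.

Electronic energies in the gas phase, barriers from the reactant at its lowest located minimum; both levels on geometries from B3LYP-D3(BJ)/def2-SVP. This step's barrier is 36.3 kcal/mol at B3LYP/def2-SVP and 35.6 kcal/mol at B3LYP-D3(BJ)/def2-SVP: it moves by -0.7 kcal/mol. Of its class 98 steps are computed alike: for them that move has a median of -1.2 kcal/mol, and eight of ten lie between -2.2 kcal/mol and +0.3 kcal/mol: this step lies inside that span. In size the class's median move, -1.2 kcal/mol, stays under the allowance, so the allowance matters more; the barrier at B3LYP-D3(BJ)/def2-SVP of a next step computed alike is estimated by its barrier at B3LYP/def2-SVP with the class's median added, give or take 1.5 kcal/mol: it held in eight of ten or more of these steps. This step's own barriers, 36.3 kcal/mol at B3LYP/def2-SVP and 35.6 kcal/mol at B3LYP-D3(BJ)/def2-SVP, differ by 0.7 kcal/mol; with the median added the sum reads 35.1 kcal/mol and misses by 0.5 kcal/mol: within the allowance. This step belongs to the 98 steps counted.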